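The fluoro member: `C=C[N:4]=[N+:9]=[N-:5].FC[C:3]#[CH:7]>>C=C[n:4]1[n:9][n:5][cH:7][c:3]1CF`. The trifluoromethyl member: `C=C[N:4]=[N+:9]=[N-:5].FC(F)(F)C[C:3]#[CH:7]>>C=C[n:4]1[n:9][n:5][cH:7][c:3]1CC(F)(F)F`. One class holds both reactions shown: taken from left to right as drawn, either one is a 1,3-dipolar cycloaddition of an azide to an alkyne.

The fluoro member and the trifluoromethyl member start from one azide, a chain of three nitrogen atoms, N4, N9 and N5, with a vinyl group on N4, and each uses a terminal alkyne whose triple bond joins C3 to C7, with a hydrogen on C7 and a methylene carbon on C3. On the left-hand side of each reaction stand these two separate molecules; on the right-hand side stands one molecule, a five-membered ring of N4, N9, N5, C7 and C3. Two bonds are new on the right-hand side: N4-C3 and N5-C7. No pair of linked atoms comes apart, yet the triple bond between C3 and C7 is gone, that link now being a ring bond, and the formal charges on N9 and N5 are gone as well. The changed group stands on the methylene carbon: a fluorine atom in the fluoro member, a trifluoromethyl group in the trifluoromethyl member. On the left-hand side that carbon is bonded to C3, and the group is thus one carbon away from an atom whose bonds change. On the right-hand side the group has that place again, with C3 now a ring carbon next to N4.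

Only the medium changes; the reaction energies stay electronic and at B3LYP-D3(BJ)/def2-SVP; structures are not part of the comparison: reactants and products are the gas-phase ones in both media; which member has the lower, that is the more negative, reaction energy is said only for differences above 1.0 kcal/mol; one definition serves both members: right-hand side less left-hand side, taken between the separate, relaxed molecules of the two sides. Taken in the gas phase, the reaction energy is -74.4 kcal/mol in the fluoro member's case and -72.3 kcal/mol in the trifluoromethyl member's; the two differ by 2.1 kcal/mol, with the fluoro member the lower. In a conductor-like polarizable continuum model of toluene the reaction energy of the fluoro member is -74.9 kcal/mol and that of the trifluoromethyl member -73.2 kcal/mol: a difference of 1.7 kcal/mol, and the fluoro member lies lower. The difference, the trifluoromethyl member's reaction energy less the fluoro member's, is itself a reaction energy: that of a formal exchange, the trifluoromethyl member's reaction run forwards and the fluoro member's run backwards. The shifts from the gas phase to the conductor-like model of toluene are -0.5 kcal/mol (the fluoro member) and -0.9 kcal/mol (the trifluoromethyl member); the difference reads +2.1 kcal/mol in the gas phase and +1.7 kcal/mol in the conductor-like model of toluene and so changes by 0.4 kcal/mol. Within the class (420 counted pairs from 327 reactions), the median shift of a reaction energy is 0.6 kcal/mol in size, the median change of a difference 0.2 kcal/mol; eight in ten differences change by 0.6 kcal/mol or less; of 264 pairs with a lower member in the gas phase, that member is still the lower in the conductor-like model of toluene in 237, the other one in none, and the call is too close in 27; this pair was itself counted. If the pair is a new one of this class, the difference in the gas phase is kept as the estimate in the conductor-like model of toluene, with 0.6 kcal/mol either way covering eight cases out of ten; of the 264 ranked pairs the ranking survives in 237; one reaction energy alone shifts by 0.6 kcal/mol in the median, at least double the 0.2 kcal/mol of a difference; whether the continuum model is right in itself, these counts do not say. The rule, applied to this pair, misses by 0.4 kcal/mol, within the 0.6 kcal/mol allowed; and the fluoro member keeps the lower reaction energy from the gas phase to the conductor-like model of toluene.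

How often such an estimate holds was counted on some computed cases of the class; for further cases it may hold less often.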